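What sits on and next to the reacting atoms, read straight off the drawing: `O=C[C:7]#[N+:8][S-:9].C=CC(=O)[CH:3]=[CH2:5]>>C=CC(=O)[C@@H:3]1[S:9][N:8]=[C:7](C=O)[CH2:5]1`. C7 carries an aldehyde group and is triple-bonded to N8. N8 has the formal plus charge. S9, at the end of the chain, has the formal minus charge and carries no further group. The three-atom unit C7, N8, S9 therefore has one substituent, the aldehyde group, and it stands on the carbon end. The step drawn here, read from left to right, is a 1,3-dipolar cycloaddition of a nitrile sulfide to an alkene. The alkene partner is divinyl ketone, a ketone carbonyl with a vinyl group on each side. One of those vinyl groups reacts. In that group, C3 is the inner carbon, with one hydrogen and a direct bond to the carbonyl carbon, and C5 is the terminal methylene end, with two hydrogens and no substituent. The second vinyl group stays on the carbonyl and is drawn unchanged in the product.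

Now the bonds. C7, the carbon with the aldehyde group, meets C5, the methylene end: C7-C5 is a new bond. S9 meets C3, the carbon next to the ketone carbonyl: S9-C3 is a new bond. Two bonds form in the same step, and no atom or group leaves either molecule. C7-N8 drops from a triple to a double bond. C5-C3 drops to a single bond.

Reading the product the same way, the drawing has a five-membered ring made of C3, S9, N8, C7 and C5. The formal charges are gone, and the ring holds a carbon-nitrogen double bond between C7 and N8. C7 keeps its aldehyde group and now has C5 as a neighbour. C5 is a ring methylene between C7 and C3. C3 bears one hydrogen, S9, C5 and the carbonyl carbon of the untouched enone side chain, and it is drawn as a stereocentre with one definite configuration.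

Counted from the complex of the two partners, the energies are electronic, at B3LYP-D3(BJ)/def2-SVP in the gas phase; how far a bond has come is measured by the share made of its change in Wiberg bond order from end to end of the path. The barrier comes to 5.5 kcal/mol, the reaction energy to -41.2 kcal/mol. The saddle point has C7-C5 at 2.27 Å (bond order 0.22) and S9-C3 at 3.02 Å (bond order 0.13). 18%: so far, on the mean, the two forming bonds have come at the saddle point; over 410 steps of the class, computed alike, the median is 27%, and the middle eight tenths run from 22% to 32%: this step lies under the lower end of that span. These steps split at their median reaction energy, -33.6 kcal/mol: the more downhill half has its saddle points at a median of 26%, the other half at 29%: in this class the bonds have come less far at the saddle points of the more downhill steps; this step is of the more downhill half. Taken class by class, 87 classes computed alike: the classes' saddle points lie at a median of 27% in the third with the most downhill median reaction energies (-107.9 kcal/mol to -31.5 kcal/mol), 39% in the middle third, 51% in the third at the uphill end (-9.5 kcal/mol to +39.7 kcal/mol); this step's class, at -33.6 kcal/mol, belongs to the first third; for related steps textbooks know this direction, the more downhill the earlier the saddle point, as the Hammond postulate. Eight of ten or more of the steps of this step's class keep within 5 points of its median; allow for as much on a next step of the class; less far the more downhill that next step is. For steps of this kind the more reliable ωB97M-V/def2-TZVP puts the reaction energy about 10 kcal/mol lower than B3LYP-D3(BJ)/def2-SVP does, which would make it about -51 kcal/mol for this step. At ωB97M-V/def2-TZVP the median reaction energy for this step's class would be about -44 kcal/mol in place of -33.6 kcal/mol.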